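Both sides of this step keep the oxadiazole ring, the pyridine attached to it, the ether link and the pyrrolidine fused to a cyclopropane. The step reads: `[RhH2+:3]<-1<-2(<-[OH:4]C)(<-[P:7](CCC[P:6]1(C)C)(C)C)<-[CH2:1]=[CH:8]2c1[n:2]nc(-c2cncc(OC[C@@H]3C[C@@H]4[C@@H](C4)N3)c2)o1>>[RhH+:3]<-1([C@@H:8]([CH3:1])c2[n:2]nc(o2)-c2cc(OC[C@@H]3C[C@H]4C[C@H]4N3)cnc2)(<-[P:7](C)(CCC[P:6]1(C)C)C)<-[OH:4]C` Rh3 carries a terminal hydride and H3, and the vinyl group on the oxadiazole ring sits side-on through C1 and C8. In the starting complex Rh3 bears bis(dimethylphosphino)propane and methanol. An arrow shows a ligand atom that lends electrons to the metal, and arrows from neighbouring carbons stand together for one side-on hold. What happens here is an insertion of an alkene into one rhodium-hydrogen bond of a cationic dihydride. At the start the alkene is already lined up with the bond from Rh3 to H3. The complex is a cation with one charge, taken without a counterion. Both energies and geometries were obtained with OrbMol v2, a neural network potential. In the final drawing C8 is an alkyl carbon bonded to Rh3, the oxadiazole ring and C1, and C1 has become a methyl group. At the end H3 and C1 are held by Rh3 in an agostic contact that is not drawn.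

The forecaster, given a note on the starting form, the drawing and the kind of step and no number, read a cationic trivalent rhodium with a pair of hydrides, a strongly donating chelate, a weakly held methanol and a side-on vinyl group on an electron-poor ring. It judged that little reorganisation was needed, that H3 had only a short way to slide onto C1, and that the remaining hydride and the electrophilic cation both made the migration easy. It reasoned that the electron-poor ring polarised the double bond, sending the hydrogen to the terminal C1 while C8 stayed on rhodium and the ring stabilised the resulting alkyl. Taking such insertions to be early and facile, it settled on a low barrier. It counted a carbon-hydrogen bond and a metal-alkyl bond gained against a metal-hydrogen bond and the pi bond lost, and it found the balance favourable, though tempered by an open site at the metal only partly repaid by an agostic contact or by N2 leaning in. At the transition state it pictured H3 still bridged between the metal and C1, with Rh3-H3 only modestly stretched.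

OrbMol v2 was fitted to ωB97M-V/def2-TZVPD; a small network taught at this level on like steps corrected its electronic energies. One arrangement of the ligands was computed. Barriers count from the starting minimum, as gas-phase electronic energy. The path from there passes through a saddle point 2.0 kcal/mol above the start. A single starting conformer stands behind the barrier. The guess of 5.5 kcal/mol for the barrier proved 3.5 kcal/mol too high. The second minimum sits 5.3 kcal/mol below the first. The same profile gives 7.3 kcal/mol for the reverse step. The guess for the end minus the start, -9.0 kcal/mol, was 3.7 kcal/mol too low. In one direction, forward or back, the barrier is near the error of the method. Electronic energies include no zero-point energy, and a hydrogen moves in this step.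

The geometry follows H3 along its path. C1-H3 forms while Rh3-H3 and Rh3-C1 turn into an agostic contact. Rh3-H3 comes to 1.62 Å at the top of the barrier, against 1.58 Å in the starting form and 1.89 Å in the final form. On Rh3-H3 in the transition structure the forecaster offered 1.66 Å, which is 0.04 Å too long. Rh3-C1 is 2.22 Å in the starting form, 2.22 Å at the top of the barrier and 2.35 Å in the final form. C8-C1 is 1.39 Å in the starting form, 1.42 Å at the top of the barrier and 1.50 Å in the final form. Rh3-C8 is 2.17 Å at the top of the barrier and 2.08 Å in the final form. On the chelate, Rh3-P6 runs from 2.37 Å in the starting form to 2.32 Å at the top of the barrier and to 2.22 Å in the final form, and Rh3-P7 passes from 2.27 Å in the starting form to 2.29 Å at the top of the barrier and to 2.34 Å in the final form. In the final form C1-H3 measures 1.17 Å. The saddle-point length of C1-H3 is left out, as the method fixes it less well. H4 belongs to the methanol, and N2 sits in the oxadiazole ring, bonded to the ring carbon that carries C8. The contact H4···N2 is 1.7 Å at all three points.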